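On seeing the structures, the forecaster reasoned that one tertiary carbon would dominate the step. The step as drawn is `c1ccc(COc2cc3CCN(C(OC(C)(C)C)=O)[C@@H](C(=O)NCC(C)(C)N[C:6]([O:8][C:9](C)([CH3:2])C)=[O:7])c3cc2)cc1>>[O:8]=[C:6]([OH:7])NC(C)(CNC([C@H]1c2c(cc(OCc3ccccc3)cc2)CCN1C(OC(C)(C)C)=O)=O)C.[C:9](=[CH2:2])(C)C`. The reaction is a loss of isobutene from a tert-butyl carbamate. In the reactant, the carbon C6 is bonded to the nitrogen, to the carbonyl oxygen O7 and to O8. O8 is bonded to the tertiary carbon C9, and C9 carries two methyl groups and the methyl carbon C2, which bears H2. Elsewhere in the molecule stand an amide, a second tert-butyl carbamate on the ring nitrogen and a benzyl ether. In the same step, O7-H2 forms, while O8-C9 and C2-H2 break. C6-O7 falls to a single bond, C6-O8 turns into a double bond, and C9-C2 becomes a double bond. The products are the carbamic acid `CC(OC(=O)N1[C@H](c2c(CC1)cc(cc2)OCc1ccccc1)C(NCC(NC(O)=O)(C)C)=O)(C)C` and isobutene `C(=C)(C)C`.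

The forecaster reasoned that C9 would stabilise positive charge well and that O8-C9 should stretch far beyond the extent of proton transfer. The forecaster pictured a tight ion pair at the saddle point, with cation character at C9 and a carbamate-like anion spread over O7 and O8. The forecaster thought the nitrogen lone pair would make O7 more basic. That should help O7 pull the proton and should lower the barrier slightly relative to a simple tert-butyl ester. The forecaster judged that the remote groups should matter little. The forecaster reasoned that an electronic barrier would leave out the zero-point loss of the stretching carbon-hydrogen mode and should sit above the activation enthalpy of such eliminations. The forecaster expected O8-C9 to be stretched far beyond its normal length. The forecaster thought the methyl carbon would become acidic only once the cation had developed. It reasoned that H2 should be shared about equally between C2 and O7, and that the forming O7-H2 bond should be well short of complete.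

Behind both geometries and energies stands OrbMol v2, which is a neural network potential. The potential was fitted to ωB97M-V in def2-TZVPD. Every electronic energy includes a correction from a small network trained on related steps at the potential's target DFT level. Barriers start from the starting minimum, as gas-phase electronic energy. The calculation arrives at a 43.6 kcal/mol barrier for this step. The blind guess of 40.0 kcal/mol for the barrier ended up 3.6 kcal/mol too low. The step also carries a reaction energy of 12.1 kcal/mol between the path's two minima, the products staying together as one complex. A single initial conformer underlies the barrier.

Attention now turns to the bonds, and bond orders are Wiberg values, by GFN2-xTB. The bond to the leaving oxygen comes out with O8-C9 at 1.46 Å at the reactant end of the path against an O8-C9 distance of 2.17 Å at the saddle. The forecast of 2.30 Å for O8-C9 proved 0.13 Å too long. The optimised structure gives this bond an O8-C9 bond order of 0.21. Around C6 and C9 it shows a C6-O7 bond order of 1.32, a C6-O8 bond order of 1.42 and a C9-C2 bond order of 1.36.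

The hydrogen H2 remains. Its bond to carbon appears with C2-H2 at 1.09 Å at the path's start against a C2-H2 distance of 1.26 Å at the saddle point. The computed structure carries a C2-H2 bond order of 0.53 alongside an O7-H2 bond order of 0.30. H2 is thus held more by C2, and less by O7, than in the forecaster's guess of about equal sharing. Its bond to oxygen appears with an O7-H2 distance of 0.98 Å at the path's end against an O7-H2 distance of 1.38 Å at the transition state. The forecast of 1.32 Å for O7-H2 lay 0.06 Å too short. Zero-point energy is missing from the electronic energies, while a hydrogen moves in this step.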